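The bonds to be made and broken in `FC(F)(F)[C:2]#[CH:6].c1ccc2c(c1)O[B:8]([Br:3])O2>>FC(F)(F)/[C:2](=[CH:6]/[Br:3])[B:8]1Oc2ccccc2O1` are C2-B8, C6-Br3 and B8-Br3. As drawn, from left to right, this step is a haloboration of an alkyne, boron and the halogen adding to one side over four centres. On the left stand two molecules. One is trifluoropropyne, a chain of three carbon atoms. In it, C2 carries the trifluoromethyl group and is joined by a triple bond to C6, which carries one hydrogen. The other molecule is bromocatecholborane. Its five-membered ring holds two oxygen atoms, each bonded to the same boron atom and to one of two neighbouring carbons of a benzene ring. B8 is that boron atom; it carries Br3 as its third substituent and has no bond to carbon. On the right stands one molecule, which holds every atom of both reactants. C2-B8 forms, and this new bond joins the boron atom to the carbon that bears the trifluoromethyl group. C6-Br3 forms at the other alkyne carbon, and B8-Br3 breaks: Br3 passes from B8 to C6. The link C2-C6 is drawn triple on the left and double on the right. In the product, C2 carries the trifluoromethyl group, B8 and C6, while C6 carries Br3, its hydrogen and C2. Each of these two carbon atoms has two neighbours in the alkyne and three in the product. B8 carries C2 and the two ring oxygens. Across the double bond as drawn, Br3 stands cis to B8 and trans to the trifluoromethyl group. By reaction energy is meant the difference between the separate, relaxed molecules of the two sides; the two levels differ in how the energy is computed, not in the structures: the geometries are those of B3LYP-D3(BJ)/def2-SVP; electronic energies in the gas phase are used throughout. This step's reaction energy is -27.0 kcal/mol at B3LYP/def2-SVP and -32.5 kcal/mol at B3LYP-D3(BJ)/def2-SVP: the reaction energy shifts by -5.5 kcal/mol. Among the 87 steps counted for this class, the shift has a median of -7.5 kcal/mol, eight of ten from -11.0 kcal/mol to -5.2 kcal/mol; among those counted, this step lies inside that span. For a further step of this class, its reaction energy at B3LYP/def2-SVP less 7.5 kcal/mol stands for the one at B3LYP-D3(BJ)/def2-SVP, usually to within 3.5 kcal/mol, that span's farthest reach from its median; what the margin covers is the shift's spread among the counted steps, not the error of either level. Applied to this step, the rule turns -27.0 kcal/mol into -34.5 kcal/mol (less 7.5 kcal/mol); at B3LYP-D3(BJ)/def2-SVP the calculation gives -32.5 kcal/mol; the difference, 2.0 kcal/mol, is inside the margin; if the 7.5 kcal/mol is left out, the gap comes to 5.5 kcal/mol.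

How often such an estimate holds was counted on some computed cases of the class; for further cases it may hold less often.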